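What happens when these two ketenes meet, and how high is the barrier on the way to the product?

Start with the bonds that have to be made and broken in `O=[C:7]=[CH:9]F.CC(C)C=[C:6]=[O:5]>>CC(C)/C=[C:6]1/[C@H:9](F)[C:7](=O)[O:5]1`. Two bonds form, C9-C6 and C7-O5. None breaks outright: C9-C7 drops to a single bond, and C6-O5 drops to a single bond.

Now look at each partner in turn, so that those labels mean something. The fluorinated partner is `O=[C:7]=[CH:9]F`. Its C7 has a double bond on each side, one to an oxygen and one to C9, and C9 carries the fluorine and one hydrogen. The second partner is `CC(C)C=[C:6]=[O:5]`. It has the same arrangement: C6 has a double bond on each side, one to O5 and one to a carbon that carries a hydrogen and the isopropyl group.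

Follow the new bonds from there. C9-C6 joins the fluorine-bearing carbon of one partner to the central carbon of the other. C7-O5 joins the central carbon of the fluorinated partner to the oxygen of the isopropyl partner. Walk round the atoms: C6 to C9, C9 to C7, C7 to O5, and O5 back to C6. The loop is closed. The product is `CC(C)/C=C1\OC(=O)[C@H]1F`, and it holds a four-membered ring of three carbons and one oxygen.

Two double bonds take no part. The oxygen on C7 stays doubly bonded, so C7 is a carbonyl carbon within the ring. The bond from C6 to the isopropyl-bearing carbon stays double, so that carbon stands outside the ring. O5 ends up with two single bonds, to C6 and C7. C9 ends up with four different neighbours: fluorine, hydrogen, C6 and C7. Tally it up: the reactants hold four double bonds, the product holds two, and two new single bonds make up the difference. No atom carries a formal charge on either side of the arrow.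

That is the bookkeeping, and what remains is the height of the pass between the two sides.

No structure was relaxed in a solvent: each number there rests on single points at the gas-phase geometries and is set against the gas phase; energies are electronic, at B3LYP-D3(BJ)/def2-SVP, the barrier counted from the complex of the two partners; 0.5 kcal/mol or less counts as about the same. The calculation finds a barrier of 18.5 kcal/mol in the gas phase. The conductor-like model lowers the barrier by 3.1 kcal/mol in acetonitrile and lowers it by 1.7 kcal/mol in toluene. SMD lowers the barrier by 3.6 kcal/mol in acetonitrile and lowers it by 1.9 kcal/mol in toluene. Which of the two continuum models is used, the conductor-like one or SMD, moves the barrier by no more than 0.5 kcal/mol for either solvent. By charge is meant the IAO charge. The labelled atoms are C7 and C9 of the fluorinated partner and C6 and O5 of the isopropyl partner, as drawn: C9-C6 and C7-O5 form at them, and C9-C7 and C6-O5 each drop to a single bond. At the transition state the labelled atoms bear 0.17 e more charge, signs aside, than at the reactant end of the path. In every 100 of the 2,962 steps computed alike whose labelled atoms bear over 0.10 e more charge, signs aside, at the transition state, acetonitrile in the conductor-like model lowers the barrier in 71, raises it in 9 and leaves it about the same in 20: this step belongs to the 71 with the lower barrier; in SMD acetonitrile lowers this step's barrier.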